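We put up `CC(C)(O)c1cnn2c(-c3cc[c:3]([F:5])[c:9](-[c:4]4[c:1]([C:8]#N)ccc[c:7]4[F:2])[cH:6]3)cnc2n1`, compound P, and start at its far end, where a carbon carries a hydroxyl group and a pair of methyl groups. That carbon sits on a fused pair of aromatic rings rich in nitrogen, and from the nitrogen-bearing ring at the other side of the fusion a bond leads to a benzene ring. C9 of that benzene ring holds a further benzene ring through C4. Beside it we put up `COc1cc2c(-c3nc(N)[c:13](C#N)[c:11](-[c:12]4[cH:15]cc(F)c[c:16]4[F:14])[cH:17]3)c[nH]c2c(OC)c1OC`, compound Q, and walk in from its far end: a benzene ring with a trio of methoxy groups, fused to a pyrrole ring to make an indole. That indole leads to a pyridine ring bearing an amino group, and C11 of the pyridine holds a fluorinated benzene ring through C12. Each shows the passage of two linked aromatic rings through one plane. What the two axes share is a cyano group and a fluorine among the flanking atoms. What differs there is the count of hydrogens, a single one in compound P and a pair in compound Q, and the placing of the cyano group, which shares its ring with a fluorine in compound P and sits apart from the fluorines in compound Q. The source of the energies and structures is OrbMol v2, which is a neural network potential. We begin with compound P and its flanking atoms. Next to the axis of compound P, C7 bears a fluorine, C1 bears a cyano group, C3 bears a fluorine and C6 bears a hydrogen. In the flat form of compound P C3 lines up with C1, and C6 with C7. Now we read the geometry along the path. The twist about C9-C4 of compound P is about 60° in the first minimum, 1° in the transition structure and about 60° in the second minimum. The torsion C3-C9-C4-C7 of compound P is 180° at the transition state. On the edge where C3 of compound P faces C1, the closest contact at the transition state is F5···C8 at 2.36 Å. Where C6 of compound P passes C7, H6···F2 closes to 1.88 Å at the saddle. The potential approximates ωB97M-V in def2-TZVPD. C9-C4 of compound P is 1.48 Å in the first minimum, 1.51 Å at the saddle point and 1.48 Å in the second minimum. The angle C6-C9-C4 of compound P goes from 121° in the first minimum to 122° at the transition state and to 121° in the second minimum. Values are gas-phase electronic energy, measured from the starting minimum. On the board goes a barrier of 18.7 kcal/mol for compound P. Each barrier comes from one starting conformer only. The end minus the start of compound P is 0.2 kcal/mol, too little to call one the lower. We cross to compound Q and keep the same bookkeeping. Around C12-C11 of compound Q, C15 bears a hydrogen, C16 bears a fluorine, C17 bears a hydrogen and C13 bears a cyano group. In the flat form of compound Q C16 lines up with C17, and C15 with C13. The angle between the two ring planes of compound Q goes from about 50° in the first minimum to 1° in the transition structure and to about 50° in the second minimum. Where C16 of compound Q passes C17, the nearest approach is F14···H17 at 1.97 Å. Beside the first entry we write a 6.8 kcal/mol barrier for compound Q. End minus start of compound Q comes to 0.2 kcal/mol, and the two count as level. Compound P has the higher barrier, 11.9 kcal/mol above that of compound Q. We look back at the outer ends of the drawings, the tertiary alcohol on its fused rings in one and the trimethoxy indole in the other. The molecules differ in more than the groups beside the axis. We also look at the axes themselves, where a ring can swing past its partner with its edges paired the other way round. One saddle point was computed for each molecule, and more may exist.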